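In the reaction `C[Si](C)(C)[c:9]1c(=O)o[cH:3][cH:5][cH:6]1.Br[C:2]#[CH:8]>>C[Si](C)(C)[C@@:9]12C(=O)O[C@@H:3]([CH:5]=[CH:6]1)[CH:8]=[C:2]2Br`, the bonds that have to be made are C9-C2 and C3-C8. As drawn, from left to right, this step is a Diels-Alder reaction of a 2-pyrone with an alkyne. No pair of bonded atoms comes apart as drawn; what is gone on the product side are multiple bonds. C9-C6 drops to a single bond, and C5-C3 drops to a single bond. C6-C5 rises to a double bond. C2-C8, a triple bond on the reactant side, is a double bond in the product. The cyclic reactant, `C[Si](C)(C)[c:9]1[cH:6][cH:5][cH:3]oc1=O`, is a six-membered unsaturated lactone with a trimethylsilyl group on one ring carbon. Its partner, `[CH:8]#[C:2]Br`, is bromoethyne, a two-carbon alkyne with bromine at one end and hydrogen at the other. The single product, `C[Si](C)(C)[C@@:9]12[CH:6]=[CH:5][C@@H:3]([CH:8]=[C:2]1Br)OC2=O`, is a bicyclic lactone: two bridgehead carbons are joined by three bridges of two atoms each. C9 carries the trimethylsilyl group, C3 carries the ring oxygen and a hydrogen, C2 carries the bromine, and C8 carries a hydrogen. The new bond C9-C2 joins the silicon-bearing carbon to the bromine-bearing carbon, and the new bond C3-C8 joins the oxygen-bearing carbon to the hydrogen-bearing end of the alkyne. In the product, C9 and C3 are the two bridgeheads, each with four single bonds, and both are drawn as stereocentres. The geometries, the harmonic frequencies and the energies all come from one level, B3LYP-D3(BJ)/def2-SVP in the gas phase; throughout this class two molecules become one; both reaction energies are differences between the separate, relaxed molecules of the two sides, product side less reactant side. A correction of +3.6 kcal/mol leads from this step's reaction energy of -39.8 kcal/mol in electronic energy to -36.2 kcal/mol with zero-point energy. Joining two molecules into one turns part of their free motion into vibrations; each vibration holds zero-point energy even at absolute zero, and the product side carries more of that energy. Taking every class together, over 22,029 computed steps in which two molecules become one, none larger than 28 non-hydrogen atoms, the corrections centre on a median of +4.5 kcal/mol, with four in five between +3.4 kcal/mol and +5.6 kcal/mol; a step of an unknown class can go by this: add 4.5 kcal/mol to its electronic reaction energy, give or take 1.1 kcal/mol. That count is mostly of cycloadditions, though, and a whole class of any kind can lie outside its margin. In this class by itself 389 steps are counted: a median correction of +4.1 kcal/mol, with four in five from +3.7 kcal/mol to +4.6 kcal/mol; this step's own correction lies under that range. Knowing the class sharpens the estimate: add 4.1 kcal/mol to the electronic reaction energy of a further step to reach the one with zero-point energy, margin 0.5 kcal/mol, as far as that range reaches from the median; the two margins come from how far the corrections scatter; the error of the level itself is in neither. Here the rule by the count of molecules yields -35.3 kcal/mol and the calculation -36.2 kcal/mol: a gap of 0.9 kcal/mol, inside that rule's margin of 1.1 kcal/mol. The class's rule yields -39.8 kcal/mol plus 4.1 kcal/mol, that is -35.7 kcal/mol, and leaves 0.5 kcal/mol to the computed -36.2 kcal/mol: inside the class's margin of 0.5 kcal/mol; here the class's rule comes nearer; a step beyond the end of the class's range that lies nearer the median can still lie inside the class's margin, which is that range's longer side.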